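Question: for the step `Cl[C:1]#[N+:3][O-:5].COC(=O)[C:8]#[C:6]C(C)(C)C>>COC(=O)[c:8]1[o:5][n:3][c:1](Cl)[c:6]1C(C)(C)C`, which bonds change, what barrier do two kinds of calculation give, and what is to be allowed for on a next step of its class?

Two bonds have to be made, C1-C6 and O5-C8, and the two triple bonds of the reactants, C1-N3 and C6-C8, each drop to a double bond. The step drawn here, read from left to right, is a 1,3-dipolar cycloaddition of a nitrile oxide to an alkyne. The nitrile oxide `Cl[C:1]#[N+:3][O-:5]` has a chlorine atom on C1, a triple bond from C1 to N3, and O5 on N3. N3 carries the formal positive charge and O5 the formal negative charge. The two ends of this three-atom unit, C1 and O5, are the atoms that take up the new bonds. The alkyne `COC(=O)[C:8]#[C:6]C(C)(C)C` has its triple bond between C6 and C8. C8 bears the methyl ester group, joined through its carbonyl carbon, and C6 bears the tert-butyl group, joined through its quaternary carbon. Neither alkyne carbon carries a hydrogen. The labels fix the pairing: C1, with its chlorine, meets C6, the carbon with the tert-butyl group, and O5 meets C8, the carbon with the ester group. At the saddle point the reacting atoms C1, N3, O5, C8 and C6 form a ring of five atoms. New in the product `COC(=O)[c:8]1[o:5][n:3][c:1](Cl)[c:6]1C(C)(C)C` is a five-membered ring, closed by the bonds C1-C6 and O5-C8, with the formal charges of N3 and O5 gone. C1 now bears its chlorine and C6, and C8 bears its ester group and O5.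

Geometries from B3LYP-D3(BJ)/def2-SVP; on them electronic energies in the gas phase, barriers from the separated molecules. 16.5 kcal/mol at M06-2X/def2-TZVP, 12.7 kcal/mol at ωB97M-V/def2-TZVP: this step's barrier moves by -3.8 kcal/mol between the two. The 107 steps of its class computed alike show -2.9 kcal/mol in the median for that change, eight of ten between -3.8 kcal/mol and -1.5 kcal/mol: this step lies at the lower edge of that span. In eight of ten or more of these steps the class's median, added to the barrier at M06-2X/def2-TZVP, gave the barrier at ωB97M-V/def2-TZVP to within 1.4 kcal/mol: on a next step of the class computed alike allow for that much. Tried on this step: 13.6 kcal/mol expected, 12.7 kcal/mol found at ωB97M-V/def2-TZVP: off by 0.9 kcal/mol, inside the allowance.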